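Which groups sit on the reacting atoms of this step? The reaction as drawn is `COC(=O)[NH:5][CH2:4][CH3:6]>>COC(=O)[NH+:5]=[CH-:4].[CH4:6]`. The reactant `[CH3:6][CH2:4][NH:5]C(=O)OC` is a carbamate: N5 carries one hydrogen and a methoxycarbonyl group, and it is bonded to C4, the methylene carbon of an ethyl group. C4 bears two hydrogens, H4 among them, and the methyl carbon C6. The steps classed with this one are steps that start from one molecule, taken from two public data sets and computed anew; they share one pattern of bonds with it: a carbon-hydrogen bond forms, a carbon-carbon bond breaks, a carbon-hydrogen bond breaks and a carbon-nitrogen single bond becomes a double bond. The class takes in which changing bonds share an atom and leaves out all else in a structure; in size the members go up to 10 non-hydrogen atoms.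

Which bonds change between the named atoms? C6-C4 breaks and C4-H4 breaks, so C4 gives up both its methyl group and H4. C6-H4 forms, and the methyl group departs with H4 as methane, `[CH4:6]`, in which C6 bears four hydrogens. C4-N5 rises to a double bond.

What does the other product bear? The fragment `[CH-:4]=[NH+:5]C(=O)OC` is new in its double bond between C4 and N5. N5 now bears a formal positive charge, and C4 bears a formal negative charge and a single hydrogen.

What do the reacting atoms form at the saddle point? Three of the four named atoms form a ring there, and the other labelled atom lies outside it.

What barrier does this step have?

Geometries from B3LYP-D3(BJ)/def2-SVP; on them electronic energies in the gas phase, barriers from the minimum at the reactant end of the path. -0.2 kcal/mol: by so much this step's barrier moves from B3LYP/def2-SVP, 82.6 kcal/mol, to B3LYP-D3(BJ)/def2-SVP, 82.4 kcal/mol. The 94 steps of its class computed alike show 0.0 kcal/mol in the median for that change, eight of ten between -0.5 kcal/mol and +0.4 kcal/mol: this step lies inside that span. The class's median move is small, 0.0 kcal/mol, so it is the allowance that counts; the barrier at B3LYP-D3(BJ)/def2-SVP of a next step computed alike is estimated by its barrier at B3LYP/def2-SVP with the class's median added, give or take 0.5 kcal/mol: eight of ten or more of the counted steps lay inside. With nothing added this step's barriers at B3LYP/def2-SVP and at B3LYP-D3(BJ)/def2-SVP lie 0.2 kcal/mol apart; with the median added the sum reads 82.6 kcal/mol and misses by 0.2 kcal/mol: within the allowance. This step is one of the 94 steps counted.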